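I begin at the reactant end, with the two molecules as drawn. One is `O=[C:3]=[CH:2]F`. C3 is its central carbon, with a double bond to its own oxygen and a double bond to C2. C2 carries one fluorine and one hydrogen. The other molecule is `Fc1cc(F)cc([CH:8]=[O:1])c1`. C8 is the aldehyde carbon, double-bonded to O1 and attached to a benzene ring. That ring has fluorine at both positions meta to C8.

Now I jump to the other end, to fix the target. The product is `O=[C:3]1[C@@H:2](F)[C@H:8](c2cc(F)cc(F)c2)[O:1]1`. It contains a four-membered ring. I walk round that ring: C3, C2, C8, O1, and back to C3. C3 keeps its own oxygen, C2 keeps its fluorine, and C8 keeps the aryl group. Each starting molecule gives two atoms to the ring.

I can now list the changes. Two bonds form: C2-C8 and C3-O1. C2-C3 drops to a single bond. C8-O1 drops to a single bond.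

Three things are open. Where on the path does the transition state lie? How high is it? And do the two new bonds change together or one after the other?

I need a common footing for the numbers now. What follows is electronic energy at B3LYP-D3(BJ)/def2-SVP in the gas phase wherever nothing else is named, with each barrier counted from the complex of the two partners. The bonds need one more convention: the charges are IAO charges and the bond orders are of Wiberg's kind, in the IAO basis.

I go to the reactant end of the stretch. I look at two gaps there, the one between C2 and C8 and the one between C3 and O1. At 2% of the stretch of the path in which the bonds change the electronic energy at B3LYP-D3(BJ)/def2-SVP in the gas phase is 9.1 kcal/mol above the complex of the two partners, with C2-C8 at 2.78 Å (bond order 0.04), C3-O1 at 2.19 Å (0.12).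

Next I look for the top of the climb. I want its place on the path. The transition state comes at 23% of the stretch of the path in which the bonds change. Its height is my next item. The calculation finds a barrier in electronic energy above the complex of the two partners at B3LYP-D3(BJ)/def2-SVP in the gas phase that comes to 13.5 kcal/mol. Right beside it I set a barrier in electronic energy above the complex of the two partners at ωB97M-V/def2-TZVP//B3LYP-D3(BJ)/def2-SVP in the gas phase that comes to 16.9 kcal/mol. Now I want the character of that saddle point. Judged by how far the bond changes have come, the transition state is early.

I turn to the question of order. I take C3-O1 here, then C2-C8. C3-O1 is half changed at 28% of the stretch of the path in which the bonds change. C2-C8 is half changed at 51% of that stretch. Which of the two trails? Along the path C2-C8 lags behind C3-O1. Does the path split into separate stages? Along the path the bonds change in one stage.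

I go on to the product end of the stretch. My target ring is the thing to check there. I read the same pair of distances, C2-C8 and C3-O1. At 99% of the stretch of the path in which the bonds change the electronic energy at B3LYP-D3(BJ)/def2-SVP in the gas phase is 19.3 kcal/mol below the complex of the two partners, with C2-C8 at 1.64 Å (bond order 0.90), C3-O1 at 1.38 Å (0.99).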